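The forecaster thought first of a carbonyl carbon leaving with its oxygen. In `C=[C:6](C)[C:5](=[O:3])/[C:1](C)=N\O` the carbon C5 carries the oxygen O3 and stands between two carbon neighbours, the oxime carbon C1 and the vinylic carbon C6. On the product side `[C-:5]#[O+:3]` has gone its own way and `C=[C:6](C)/[C:1](C)=N\O` is what remains. C5-C1 breaks, C5-C6 breaks, and C1-C6 forms as the new bond that joins the two former neighbours directly.

How would the saddle point look? The forecaster pictured a three-centre arrangement in which C5 would have both of its old bonds stretched. The forecaster reasoned that two strong bonds would have to be weakened while a single new one forms. It reasoned that the chain offers no help of the kind that a small ring would give. The forecaster judged that the step would cost energy overall, and it concluded that the transition state should therefore come late. Both breaking distances were expected to be stretched to a like degree, and the bond to the oxime carbon was expected to be the slightly shorter of the two. The forecaster thought that the oxime carbon would keep electron density better. For the barrier the forecaster expected a value that only a very hot molecule could reach.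

What does the optimised saddle point show? The reacting atoms C1, C5 and C6 form a ring of three atoms there, and the structure has a single imaginary frequency of 689i cm-1. The bond to the vinylic carbon comes up for inspection at once: it starts with a C5-C6 distance of 1.50 Å at the reactant end of the path and arrives at a C5-C6 distance of 2.07 Å at the transition state. For this length, the forecast of 2.12 Å for C5-C6 is 0.05 Å longer than the calculated value and counts as a hit.

What of the bond to the oxime carbon? The geometry has a C5-C1 distance of 1.52 Å at the reactant end of the path and then a C5-C1 distance of 1.45 Å at the transition state. The forecast of 2.05 Å for C5-C1 is 0.60 Å longer than the calculated value.

The third side of the ring is the new bond. The saddle point has a C1-C6 distance of 1.82 Å, against a C1-C6 distance of 1.49 Å at the product end of the path.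

How far has each bond come in its bond order? A word on the bookkeeping: charges are IAO charges and bond orders are Wiberg bond orders in the IAO basis, at B3LYP-D3(BJ)/def2-SVP. For the bond to the vinylic carbon, C5-C6 stands at 69% of its change in bond order at the transition state, and for the new bond, C1-C6 stands at 49% of its change in bond order. For the bond to the oxime carbon, C5-C1 stands at -8% of its change in bond order, with a bond order of 1.01 for C5-C1. The carbonyl bond itself shows a bond order of 2.17 for C5-O3. Over the set, the three forming and breaking bonds have made 37% of their change in bond order on average, and the calculation assigns a synchronicity of 0.39 at the transition state. In the motion across the saddle, C1-C6 makes up 58% of the stretching of the three forming and breaking bonds in the imaginary mode, while C5-C1 makes up 4% of the stretching of the three forming and breaking bonds in the imaginary mode. As for the sequence, along the path C5-C6 changes before C5-C1, and along the path C5-C1 lags behind C1-C6.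

Where on the path does the saddle point then stand? The blind forecast that the transition state would be late does not hold: this is an early transition state.

How high is the climb? The convention comes before any energy: unless something else is named, an energy here is an electronic energy at ωB97M-V/def2-TZVP on geometries from B3LYP-D3(BJ)/def2-SVP in the gas phase, and a barrier is counted from the minimum at the reactant end of the path. Between the two ends the calculation finds a 2.0 kcal/mol reaction energy in electronic energy between the minima at the two ends of the path at ωB97M-V/def2-TZVP//B3LYP-D3(BJ)/def2-SVP in the gas phase. Two other functionals give their own view of the climb, one with a barrier of 80.5 kcal/mol in electronic energy above the minimum at the reactant end of the path at B3LYP-D3(BJ)/def2-SVP in the gas phase. The other has a barrier of 78.5 kcal/mol in electronic energy above the minimum at the reactant end of the path at M06-2X/def2-TZVP//B3LYP-D3(BJ)/def2-SVP in the gas phase. The reference functional arrives at a barrier of 79.7 kcal/mol in electronic energy above the minimum at the reactant end of the path at ωB97M-V/def2-TZVP//B3LYP-D3(BJ)/def2-SVP in the gas phase. On that height, the blind forecast of 62.0 kcal/mol for the barrier in electronic energy above the minimum at the reactant end of the path at ωB97M-V/def2-TZVP//B3LYP-D3(BJ)/def2-SVP in the gas phase lies 17.7 kcal/mol under the calculated value.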